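`COC(=O)C[C:4]#[N+:6][S-:8].NC(=O)[CH:5]=[CH2:3]`

Notes to self, read off the drawings first. Both reactions use the same alkene, `[CH2:3]=[CH:5]C(N)=O`: C5 carries the amide and C3 is a bare methylene end. The other partner is a chain of three atoms, with C4 at one end, N6 in the middle and S8 at the other end. Two bonds form, C4-C5 and S8-C3. C5-C3 drops to a single bond and C4-N6 drops to a double bond. The one change is the group on C4, an atom that gains a bond: (methoxycarbonyl)methyl in `COC(=O)C[C:4]#[N+:6][S-:8]`, 2-fluorophenyl in `Fc1ccccc1C#[N+][S-]`.

The forecaster reasoned that the methylene would insulate the ester from the carbon-nitrogen-sulfur unit. It thought that this group would leave the dipole high in energy and eager to react. The forecaster expected the aryl ring to conjugate with the dipole and lower its energy. That conjugation should be partly lost at the transition state. The broader ring and its ortho fluorine should also hinder the contact with C5. The forecaster concluded that the (methoxycarbonyl)methyl member would have the lower barrier, and it guessed a size for the gap.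

Convention for everything below: barriers are counted from the separated molecules; unless something else is named they are given in electronic energy, in the gas phase, at ωB97M-V/def2-TZVP//B3LYP-D3(BJ)/def2-SVP. The blind forecast that the (methoxycarbonyl)methyl member would have the lower barrier holds: the barrier in electronic energy above the separated molecules at ωB97M-V/def2-TZVP//B3LYP-D3(BJ)/def2-SVP in the gas phase for the (methoxycarbonyl)methyl member, 1.1 kcal/mol, is lower than that for the 2-fluorophenyl member, 3.9 kcal/mol. On the gap, the blind forecast of 2.0 kcal/mol for the gap by which the (methoxycarbonyl)methyl member would lie below the other, both barriers taken in electronic energy above the separated molecules at ωB97M-V/def2-TZVP//B3LYP-D3(BJ)/def2-SVP in the gas phase, came out 0.8 kcal/mol too small, which counts as a hit. Side by side, the barrier in electronic energy above the separated molecules at ωB97M-V/def2-TZVP//B3LYP-D3(BJ)/def2-SVP in the gas phase of the (methoxycarbonyl)methyl member lies 2.8 kcal/mol below that of the 2-fluorophenyl member.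

Now the transition states. The group sits on C4. The bond to ask about next is C4-C5, then S8-C3 at the other end of the chain. Bond orders are Wiberg bond orders in the IAO basis, at B3LYP-D3(BJ)/def2-SVP. The optimised structures have lengths of 2.26 Å for C4-C5 and 2.65 Å for S8-C3 at the transition state of the (methoxycarbonyl)methyl member, and lengths of 2.25 Å for C4-C5 and 2.57 Å for S8-C3 at the transition state of the 2-fluorophenyl member. The two members are about the same in the C4-C5 distance, the share of its change in bond order that C4-C5 has made and the share of its change in bond order that S8-C3 has made, all at the transition state. At the transition state of the (methoxycarbonyl)methyl member, S8-C3 and C4-C5 are about equally far along. For the position on the path, the transition state is early in both members.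

Two more comparisons belong in these notes. At the geometry stage, the barrier in electronic energy above the separated molecules at B3LYP-D3(BJ)/def2-SVP in the gas phase for the 2-fluorophenyl member, 0.5 kcal/mol, is higher than that for the (methoxycarbonyl)methyl member, -4.0 kcal/mol. Where the step ends, the reaction energy in electronic energy between the separate, relaxed molecules of the two sides at ωB97M-V/def2-TZVP//B3LYP-D3(BJ)/def2-SVP in the gas phase for the 2-fluorophenyl member, -51.5 kcal/mol, is higher than that for the (methoxycarbonyl)methyl member, -57.2 kcal/mol.

What about the S8-C3 distance and the barrier in this pair?

In this pair the lower barrier in electronic energy above the separated molecules at ωB97M-V/def2-TZVP//B3LYP-D3(BJ)/def2-SVP in the gas phase goes with the longer S8-C3 distance at the transition state.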